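`C[C@:2]1(C2OCCO2)[CH:6]=[CH:8][CH2:9]1>>C/[C:2](C1OCCO1)=[CH:6]\[CH:8]=[CH2:9]`

`CC(C)(C)O[C@:2]1(C)[CH:6]=[CH:8][CH2:9]1>>CC(C)(C)O/[C:2](C)=[CH:6]/[CH:8]=[CH2:9]`

The pair shown is made of two reactions of a single class: from left to right as drawn, an electrocyclic ring opening of a cyclobutene each time.

Both reactions start from a four-membered carbon ring, C2, C6, C8 and C9, with a double bond between C6 and C8 and with C2 as the ring atom that bears two substituents, one of them a methyl group. On the right-hand side of both stands an open chain in which the same four carbons run in the sequence C2, C6, C8, C9, with C9 as a methylene end. The C2-C9 bond breaks, and the ring is gone. C2-C6 rises to a double bond, as does C8-C9, and C6-C8 drops to a single bond. The one group that is changed from one member to the other is the second substituent on C2, an atom whose bonds change, and it stands on C2 on both sides. In the 1,3-dioxolan-2-yl member it is a five-membered ring of three carbons and two oxygen atoms, joined to C2 through the ring carbon between the two oxygens; each oxygen lies two bonds from C2. In the tert-butoxy member it is an oxygen atom bonded directly to C2 and carrying a carbon with three methyl groups.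

Reactants and products keep their gas-phase structures, and the solvent model is applied to these in a single-point calculation; a difference of 1.0 kcal/mol or less is too close to call; above that, the lower reaction energy is the more negative or less positive one; the level B3LYP-D3(BJ)/def2-SVP and electronic energy are common to the four reaction energies; right-hand side less left-hand side, taken between the reactant and the product, each at its lowest located minimum: that is either member's reaction energy.

In the gas phase the 1,3-dioxolan-2-yl member shows a reaction energy of -11.6 kcal/mol, the tert-butoxy member one of -17.7 kcal/mol: a difference of 6.1 kcal/mol, and the tert-butoxy member lies lower.

Taken in a conductor-like polarizable continuum model of toluene, the reaction energy is -11.9 kcal/mol in the 1,3-dioxolan-2-yl member's case and -18.3 kcal/mol in the tert-butoxy member's, so that the tert-butoxy member lies 6.4 kcal/mol lower.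

On paper, the tert-butoxy member's reaction forwards and the 1,3-dioxolan-2-yl member's backwards add up to an exchange, whose energy is the tert-butoxy member's reaction energy less the 1,3-dioxolan-2-yl member's.

On going from the gas phase to the conductor-like model of toluene the reaction energy of the 1,3-dioxolan-2-yl member shifts by -0.3 kcal/mol, the one of the tert-butoxy member by -0.6 kcal/mol; that takes the difference from -6.1 kcal/mol to -6.4 kcal/mol: a change of 0.3 kcal/mol.

The count for this class covers 177 pairs built from 120 reactions: 0.2 kcal/mol is the median size of a difference's change, 0.4 kcal/mol that of a reaction energy's shift; in eight pairs out of ten the change is 0.4 kcal/mol or less; 114 pairs can be ranked in the gas phase, and in the conductor-like model of toluene the ranking is unchanged in 108, reversed in none and lost, as too close, in 6; this pair was itself counted.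

For one more pair from the class, take the difference as it stands in the gas phase and use that value in the conductor-like model of toluene: eight pairs out of ten stay within 0.4 kcal/mol; in 108 of the 114 ranked pairs the lower member stays the same; for a single reaction energy the median shift is 0.4 kcal/mol, two times the difference's 0.2 kcal/mol or more; the counts compare one setting with the other and give no verdict on the continuum model.

This pair's own difference changes by 0.3 kcal/mol between the two settings, within the rule's 0.4 kcal/mol; the ranking is the same both times: the tert-butoxy member lies lower in the gas phase and in the conductor-like model of toluene.

How often such an estimate holds was counted on some computed cases of the class; for further cases it may hold less often.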